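Which bonds have to be made and broken in `[CH:7]#[N+:1][NH-:4].CC(=O)O[CH:9]=[CH2:8]>>CC(=O)O[C@@H:9]1[CH:7]=[N:1][NH:4][CH2:8]1`? As drawn, from left to right, this step is a 1,3-dipolar cycloaddition of a nitrile imine to an alkene.

Two bonds form: C7-C9 and N4-C8. As drawn, no bond breaks outright, and neither partner sheds an atom. C7-N1, drawn triple, drops to a double bond, and C9-C8, drawn double, drops to a single bond. N1-N4 is drawn as a single bond on both sides of the arrow.

What is the molecule that brings the three-atom chain? `[CH:7]#[N+:1][NH-:4]` is a chain of C7, N1 and N4. C7 carries one hydrogen and is joined to N1 by the triple bond. N1 carries no hydrogen and bears the formal positive charge. N4 carries one hydrogen and bears the formal negative charge. Beyond these two hydrogens, the chain has no substituent.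

What does the alkene bring? `[CH2:8]=[CH:9]OC(C)=O` is vinyl acetate, an alkene with two unlike ends. C8 is a methylene end with two hydrogens. C9 bears one hydrogen and the oxygen of the acetate group. The carbonyl and the methyl group of the acetate take part in none of the bond changes.

Which end meets which? C7 is joined to C9, the carbon with the acetate group, and N4 is joined to C8, the methylene end. At the saddle point the reacting atoms form a ring of five atoms.

What is new in `CC(=O)O[C@@H:9]1[CH:7]=[N:1][NH:4][CH2:8]1`? A five-membered ring of C9, C7, N1, N4 and C8 is new. N1 and N4 carry no formal charge, N4 keeps its hydrogen, and C9 is drawn as a stereocentre that bears the acetate group.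

Geometries from B3LYP-D3(BJ)/def2-SVP; on them electronic energies in the gas phase, barriers from the separated molecules. From B3LYP-D3(BJ)/def2-SVP to ωB97M-V/def2-TZVP this step's barrier goes from 6.7 kcal/mol to 10.2 kcal/mol: by +3.5 kcal/mol. Of its class 173 steps are computed alike: for them that move has a median of +3.7 kcal/mol, and eight of ten lie between +3.0 kcal/mol and +5.3 kcal/mol: this step lies inside that span. What to allow for on a next step of this class computed alike: 1.6 kcal/mol around the barrier at B3LYP-D3(BJ)/def2-SVP with the class's median added, as in eight of ten or more of these steps. For this step too the sum came within the allowance: 10.4 kcal/mol, 0.2 kcal/mol from its barrier at ωB97M-V/def2-TZVP.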